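Start with what sits on the reacting atoms in `c1cc([C:4]2=[CH:7][C@@H:9]3O[C@H:6]2[CH:1]=[CH:2]3)co1>>o1[cH:6][cH:1][cH:2][cH:9]1.c1cc([C:4]#[CH:7])co1`. C4 carries a furan ring, joined through a ring carbon one atom removed from that ring's oxygen. C1, C2, C6, C7 and C9 carry one hydrogen each. As drawn, from left to right, this step is a retro-Diels-Alder loss of an alkyne from a 7-oxanorbornadiene to a furan.

The reactant `[CH:2]1=[CH:1][C@@H:6]2O[C@H:9]1[CH:7]=[C:4]2c1ccoc1` is a bridged bicycle. C6 and C9 are the two bridgeheads, and three bridges link them: the lone oxygen atom, the two-carbon bridge of C1 and C2, and the two-carbon bridge of C4 and C7. Each two-carbon bridge holds a double bond as drawn. The six carbons C6, C1, C2, C9, C7 and C4 make up a six-membered ring, and the oxygen bridge divides it into two five-membered rings that share that oxygen. The furan ring on C4 stands outside the bonds that change; its own bonds stay as drawn.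

Two single bonds break: C6-C4 and C9-C7. Each joins a bridgehead to the bridge of C4 and C7, C6-C4 at the carbon with the furan ring and C9-C7 at the carbon with the hydrogen. The sheared-off bridge departs as one molecule, and no new link between separate atoms forms. What remains around the oxygen is the new furan `[cH:2]1[cH:1][cH:6]o[cH:9]1`, a five-membered ring of the oxygen, C6, C1, C2 and C9: in its Kekulé drawing C6-C1 rises to a double bond, C2-C9 rises to a double bond, and C1-C2 drops to a single bond. The other product is `[CH:7]#[C:4]c1ccoc1`, where C7-C4 is now a triple bond, with C4 bearing the furan ring and C7 its hydrogen.

Counted from the reactant at its lowest located minimum; in this class one molecule passes through the saddle point; all at B3LYP-D3(BJ)/def2-SVP in the gas phase, the geometries and harmonic frequencies too. The energy that vibrations keep at absolute zero, the zero-point energy, differs between starting point and saddle point: that difference is added. This reaction's barrier: 37.0 kcal/mol in electronic energy, 34.2 kcal/mol with zero-point energy; the correction is -2.8 kcal/mol. 196 reactions of the class are counted: their median correction is -2.9 kcal/mol, and four of five run from -3.4 kcal/mol to -2.3 kcal/mol. For a further reaction of the class: its electronic barrier less 2.9 kcal/mol, margin 0.6 kcal/mol: enough in at least four of five counted reactions. Here: 34.1 kcal/mol with the median correction, 34.2 kcal/mol by the calculation: 0.1 kcal/mol apart, inside the margin.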